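Notes to self on one fork, two ways of closing the same ring.

Both paths start from the same pair of molecules, `FC(F)(F)[C:9]#[N+:5][O-:2]` and `FC(F)(F)[C:6]1=[CH:4]CCCC1`. The open-chain molecule is a line of C9, N5 and O2: C9 carries a trifluoromethyl group and is triple-bonded to N5, N5 has the formal plus charge and O2 has the formal minus charge. The other molecule is a ring of six atoms with one double bond, between C6 and C4. C6 carries a trifluoromethyl group, and C4 carries a hydrogen.

What the two paths have in common: the ends of the line, C9 and O2, both attach across that double bond. Each path makes two new bonds and closes a new ring of five atoms, built from C9, N5, O2, C4 and C6, fused to the old ring of six. In both products C4-C6 drops to a single bond, and C9 and N5 are drawn with a double bond between them.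

The difference lies in which end goes to which carbon. One connection is drawn as `FC(F)(F)[C:9]#[N+:5][O-:2].FC(F)(F)[C:6]1=[CH:4]CCCC1>>FC(F)(F)[C:9]1=[N:5][O:2][C@:6]2(C(F)(F)F)CCCC[C@H:4]12`. There C9-C4 forms and O2-C6 forms. The product, `FC(F)(F)[C:9]1=[N:5][O:2][C@:6]2(C(F)(F)F)CCCC[C@H:4]12`, has C6 holding its trifluoromethyl group, O2, C4 and a methylene of the old ring, while C4 holds its hydrogen, C9, C6 and the other ring methylene.

The other connection swaps the partners: `FC(F)(F)[C:9]#[N+:5][O-:2].FC(F)(F)[C:6]1=[CH:4]CCCC1>>FC(F)(F)[C:9]1=[N:5][O:2][C@@H:4]2CCCC[C@:6]12C(F)(F)F`. Here C9-C6 forms and O2-C4 forms. In its product, `FC(F)(F)[C:9]1=[N:5][O:2][C@@H:4]2CCCC[C@:6]12C(F)(F)F`, C6 holds its trifluoromethyl group, C9, C4 and a ring methylene, and C4 holds its hydrogen, O2, C6 and a ring methylene.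

Same atoms, same ring size, different connections. The open questions: how far have the new bonds come at each transition state, and how evenly? How high is each barrier, and what is the gap? Do the two products differ in energy as well?

On how far the bonds have come, one definition to keep straight: by bond order is meant the Wiberg bond order in the IAO basis, at B3LYP-D3(BJ)/def2-SVP.

Take the trifluoromethyl-bearing carbon at oxygen path. At its saddle point, C9-C4 stands at 31% of its change in bond order at the transition state of the trifluoromethyl-bearing carbon at oxygen path, and O2-C6 stands at 20% of its change in bond order. Taking the pair, on average the two forming bonds stand at 26% of their change in bond order. For the evenness of the pair, the calculation finds a synchronicity of 0.78 at the transition state of the trifluoromethyl-bearing carbon at oxygen path.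

Now the same walk along the trifluoromethyl-bearing carbon at carbon path. C9-C6 stands at 30% of its change in bond order at the transition state of the trifluoromethyl-bearing carbon at carbon path, and O2-C4 stands at 26% of its change in bond order. For this pair, on average the two forming bonds stand at 28% of their change in bond order. Its saddle point shows a synchronicity of 0.91 at the transition state of the trifluoromethyl-bearing carbon at carbon path.

Next come the heights, and the convention for them: unless something else is named, barriers are counted from the separated molecules and given in electronic energy, in the gas phase, at ωB97M-V/def2-TZVP//B3LYP-D3(BJ)/def2-SVP. Going across the fork, from the trifluoromethyl-bearing carbon at carbon path to the trifluoromethyl-bearing carbon at oxygen path the barrier in electronic energy above the separated molecules at ωB97M-V/def2-TZVP//B3LYP-D3(BJ)/def2-SVP in the gas phase goes down by 1.4 kcal/mol, from 14.6 kcal/mol to 13.2 kcal/mol. On these numbers, the trifluoromethyl-bearing carbon at oxygen path is favoured over the trifluoromethyl-bearing carbon at carbon path, of the paths computed.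

What sets the two saddle points apart? Start with how far the forming bonds have come in each. The mean share of their change in bond order that the two forming bonds have made at the transition state of the trifluoromethyl-bearing carbon at carbon path, 28%, and that at the transition state of the trifluoromethyl-bearing carbon at oxygen path, 26%, are about the same. Where do the two saddle points stand along their paths? The transition state is early in both paths. And how even are the two new bonds in each? The synchronicity at the transition state of the trifluoromethyl-bearing carbon at carbon path, 0.91, is larger than that at the transition state of the trifluoromethyl-bearing carbon at oxygen path, 0.78.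

Now the two products, with C6 attached to O2 in one and to C9 in the other. The reaction energy in electronic energy between the separate, relaxed molecules of the two sides at ωB97M-V/def2-TZVP//B3LYP-D3(BJ)/def2-SVP in the gas phase on the trifluoromethyl-bearing carbon at oxygen path, -54.8 kcal/mol, is lower than that on the trifluoromethyl-bearing carbon at carbon path, -53.3 kcal/mol.

For these notes, one last pair of barriers to read beside the first pair: the barrier in electronic energy above the separated molecules at B3LYP-D3(BJ)/def2-SVP in the gas phase on the trifluoromethyl-bearing carbon at oxygen path, 7.7 kcal/mol, is lower than that on the trifluoromethyl-bearing carbon at carbon path, 9.3 kcal/mol.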